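In `[CH2:3]=[N+:9]=[N-:1].Clc1cccc(C[C:4]#[CH:2])c1>>Clc1cccc(C[C:4]2=[CH:2][N:1]=[N:9][CH2:3]2)c1`, the bonds to make are C3-C4 and N1-C2, and the drawing shows none that breaks outright. N1, the end nitrogen, joins C2, the terminal alkyne carbon, while C3, the methylene carbon, joins C4, which carries the chlorobenzyl group. C3-N9 drops to a single bond. C4-C2 is drawn triple on the left and double on the right. The product holds a ring of five atoms: C3, C4, C2, N1 and N9. The step drawn here, read from left to right, is a 1,3-dipolar cycloaddition of a diazo compound to an alkyne.

A sceptic asks what "the barrier" of this step means. Counted from where, and in which kind of energy? How far does the number move when the kind of energy changes? Each answer needs its convention named. The level is ωB97M-V/def2-TZVP//B3LYP-D3(BJ)/def2-SVP in the gas phase, the energies are given in electronic energy and a barrier is counted from the separated molecules, unless something else is named. For this saddle point the calculation finds a barrier of 16.6 kcal/mol at ωB97M-V/def2-TZVP//B3LYP-D3(BJ)/def2-SVP in the gas phase, in electronic energy, above the separated molecules.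

The bare electronic energy leaves out the vibrations, so zero-point energy is the next thing to ask about. With it included, the saddle point carries a barrier of 18.2 kcal/mol at ωB97M-V/def2-TZVP//B3LYP-D3(BJ)/def2-SVP in the gas phase, in electronic energy with zero-point energy, above the separated molecules. The geometry method gives its own answer: at B3LYP-D3(BJ)/def2-SVP in the gas phase, electronic energy with zero-point energy in place of electronic energy raises the barrier, counted from the separated molecules, by 1.6 kcal/mol.

What do the thermal terms do? Enthalpy brings a barrier of 17.4 kcal/mol at ωB97M-V/def2-TZVP//B3LYP-D3(BJ)/def2-SVP in the gas phase, in enthalpy, above the separated molecules. At B3LYP-D3(BJ)/def2-SVP in the gas phase, enthalpy in place of electronic energy moves the barrier, counted from the separated molecules, by 0.8 kcal/mol: the two values count as about the same.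

Free energy is the next question, and it has to be asked with care about the vibrations and the standard state. Taken harmonically, the step shows a barrier of 29.9 kcal/mol at ωB97M-V/def2-TZVP//B3LYP-D3(BJ)/def2-SVP in the gas phase, in free energy (harmonic, 1 atm), above the separated molecules. At B3LYP-D3(BJ)/def2-SVP in the gas phase, free energy (harmonic, 1 atm) in place of electronic energy raises the barrier, counted from the separated molecules, by 13.3 kcal/mol.

How much of this hangs on the softest vibrations? The treatment of low modes after Grimme gives each vibration an entropy between that of a harmonic oscillator and that of a free rotor, closer to the rotor the softer the vibration, while zero-point energy and enthalpy stay harmonic. With that treatment the step shows a barrier of 30.4 kcal/mol at ωB97M-V/def2-TZVP//B3LYP-D3(BJ)/def2-SVP in the gas phase, in free energy (low modes after Grimme, 1 atm), above the separated molecules. At B3LYP-D3(BJ)/def2-SVP in the gas phase, free energy (low modes after Grimme, 1 atm) in place of electronic energy raises the barrier, counted from the separated molecules, by 13.8 kcal/mol.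

One choice remains open: what happens on the molar standard state? The harmonic free energy stands at a barrier of 28.1 kcal/mol at ωB97M-V/def2-TZVP//B3LYP-D3(BJ)/def2-SVP in the gas phase, in free energy (harmonic, 1 M), above the separated molecules. At B3LYP-D3(BJ)/def2-SVP in the gas phase, free energy (harmonic, 1 M) in place of electronic energy raises the barrier, counted from the separated molecules, by 11.5 kcal/mol. The low-mode version stands at a barrier of 28.5 kcal/mol at ωB97M-V/def2-TZVP//B3LYP-D3(BJ)/def2-SVP in the gas phase, in free energy (low modes after Grimme, 1 M), above the separated molecules. At B3LYP-D3(BJ)/def2-SVP in the gas phase, free energy (low modes after Grimme, 1 M) in place of electronic energy raises the barrier, counted from the separated molecules, by 11.9 kcal/mol.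

Where does the step lead? The step has a -52.6 kcal/mol reaction energy at ωB97M-V/def2-TZVP//B3LYP-D3(BJ)/def2-SVP in the gas phase, in electronic energy, between the minima at the two ends of the path. The geometry method gives a -49.7 kcal/mol reaction energy at B3LYP-D3(BJ)/def2-SVP in the gas phase, in electronic energy, between the minima at the two ends of the path.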